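`[Pd+:4](<-[P:3](C(C)(C)C)(C)C(C)(C)C)(<-[OH:1][B-:2]([c:5]1sccc1)(O)O)[c:6]1cnc(nc1N[C@@H]1CCC[C@@H]1C(N)=O)Nc1cnn(c1)C`

Two bonds carry this step, Pd4-C5 and C5-B2. `[Pd+:4](<-[P:3](C(C)(C)C)(C)C(C)(C)C)(<-[OH:1][B-:2]([c:5]1sccc1)(O)O)[c:6]1cnc(nc1N[C@@H]1CCC[C@@H]1C(N)=O)Nc1cnn(c1)C>>[Pd:4](<-[OH:1][B:2](O)O)(<-[P:3](C(C)(C)C)(C(C)(C)C)C)([c:6]1cnc(nc1N[C@H]1[C@@H](C(=O)N)CCC1)Nc1cnn(C)c1)[c:5]1sccc1` Which one forms and which one breaks? C5 leaves B2 for Pd4. The step is a transmetalation from boron to palladium. Now read the drawing with me. What sits on palladium at the start? You find a phosphine through P3, a pyrimidine ring through C6 and the boronate through O1; the ring of C6 carries an amino group on a cyclopentane with a primary amide, and a second amino group on a methylpyrazole. P3 belongs to di-tert-butylmethylphosphine. What sits on boron? B2 holds O1, two further hydroxyl groups and the thiophene ring through C5, the carbon next to sulfur. At the start C5 is bound to B2 and already reaches the fourth site on Pd4. The neural network potential OrbMol v2 yielded both geometries and energies. Hold the numbers back for a moment and hear the forecast first.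

The forecaster, who saw the drawing alone, read the start as a charge-separated pair, a cationic palladium holding an anionic boronate through O1, with C5 already leaning on the metal, and judged that the ring of Pd4, O1, B2 and C5 needed little reorganization. The thienyl group looked electron-rich and its carbon next to sulfur strongly nucleophilic, the C5-B2 bond of the anionic boron looked weakened and polarized, and the positive metal looked eager for electrons at its open site. P3, opposite C5, seemed to oppose the new bond slightly, while C6 was thought to keep O1 loosely held. The forecaster therefore settled on a modest barrier, paid mostly for stretching the boron bond and pyramidalizing C5. The saddle point was placed early to central, with the forming bond already near its final length. The end was judged clearly downhill, as the charges cancelled, a strong metal-carbon bond formed and boron became a neutral planar boric acid, though the weak O1 donor tempered that gain.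

Now open the calculation. How do the groups stand round the metal? Around Pd4, C5 faces P3 and O1 faces C6 at the top of the barrier. At the top of the barrier the angle P3-Pd4-C5 is 179°, in the final form 175°. In the starting form the angle C6-Pd4-C5 is 99°, at the top of the barrier 90°, in the final form 86°. Follow the forming bond next. At the top of the barrier Pd4-C5 measures 2.11 Å; it is 2.33 Å in the starting form and 2.04 Å in the final form. The guess of 2.22 Å for the forming bond at the saddle point turned out 0.11 Å too long. And the breaking bond? In the starting form C5-B2 is 1.65 Å, at the top of the barrier 2.06 Å. The forecast of 1.92 Å for the breaking bond at the saddle point lay 0.14 Å too short. What do the other bonds on the metal do? At the top of the barrier Pd4-C6 comes to 1.99 Å; it is 1.98 Å in the starting form and 1.99 Å in the final form. Pd4-O1 goes from 2.15 Å in the starting form to 2.19 Å at the top of the barrier. Look at boron as well. The total of the angles between the oxygens at B2 is 331° in the starting form, 346° at the top of the barrier and 360° in the final form.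

The potential was trained to match ωB97M-V in def2-TZVPD. Now turn to the energy, the figure you came for. What does the climb cost? Barriers count from the starting minimum, as gas-phase electronic energy. You pay a climb of 10.9 kcal/mol to the saddle point. The path was followed from a single initial conformer. The guess for the barrier, 9.0 kcal/mol, proved 1.9 kcal/mol too low. And where does the step finish? The end lies 5.0 kcal/mol below the start. The same profile gives 15.9 kcal/mol for the reverse step. The guess for the end minus the start, -16.0 kcal/mol, ended up 11.0 kcal/mol too low. One boundary marks this account. No further arrangement of the groups round palladium was computed.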